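Two molecules stand on the left of the arrow, and the groups on their reacting atoms can be read from the drawing: `O=[C:6]=[CH:8]F.Fc1cc(F)cc([CH:5]=[O:7])c1>>O=[C:6]1[C@H:8](F)[C@H:5](c2cc(F)cc(F)c2)[O:7]1`. The step drawn here, read from left to right, is a [2+2] cycloaddition of a ketene with a carbonyl compound to a beta-lactone.

In the ketene `O=[C:6]=[CH:8]F`, the chain of double bonds runs from the unlabelled oxygen through C6 to C8. C6 carries its two double bonds and no substituent. C8 bears one fluorine and one hydrogen, which puts a fluorine directly on a reacting atom. In the aldehyde `[O:7]=[CH:5]c1cc(F)cc(F)c1`, C5 bears one hydrogen and an aromatic ring, and it is joined to O7 by a double bond. O7 carries no further group. The aromatic ring has two fluorines, each meta to the ring carbon attached to C5. Both ortho positions and the para position hold hydrogen, so neither ring fluorine stands next to a reacting atom.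

Four labelled atoms change their bonding. A new bond joins C8 to C5, and a second new bond joins C6 to O7. The C8-C6 double bond drops to a single bond, and the C5-O7 double bond drops to a single bond. The double bond from C6 to the unlabelled oxygen appears on both sides of the arrow.

What is new in the product `O=[C:6]1[O:7][C@@H:5](c2cc(F)cc(F)c2)[C@H:8]1F` is a four-membered ring of C6, C8, C5 and O7. In it, C6 is the carbonyl carbon, C8 holds fluorine and hydrogen, and C5 holds hydrogen and the aromatic ring. C8 and C5 are stereocentres, with the configurations as drawn.

Electronic energies in the gas phase, barriers from the separated molecules; both levels on geometries from B3LYP-D3(BJ)/def2-SVP. Between B3LYP-D3(BJ)/def2-SVP and ωB97M-V/def2-TZVP this step's barrier moves by +5.2 kcal/mol: from 8.1 kcal/mol to 13.3 kcal/mol. Of its class 357 steps are computed alike: for them that move has a median of +4.8 kcal/mol, and eight of ten lie between +3.5 kcal/mol and +6.6 kcal/mol: this step lies inside that span. In eight of ten or more of these steps the class's median, added to the barrier at B3LYP-D3(BJ)/def2-SVP, gave the barrier at ωB97M-V/def2-TZVP to within 1.8 kcal/mol: on a next step of the class computed alike allow for that much. For this step the sum is 12.9 kcal/mol and the barrier at ωB97M-V/def2-TZVP 13.3 kcal/mol: 0.4 kcal/mol apart, within the allowance.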